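`C[C@H:3]1[S:6][CH:5]=[C:1]1c1ccco1>>C/[CH:3]=[C:1](\c1ccco1)[CH:5]=[S:6]`

`COC(OC)[C:1]1=[CH:5][S:6][C@H:3]1C>>COC(OC)/[C:1]([CH:5]=[S:6])=[CH:3]\C`

Taken from left to right as drawn, the one reaction is a four-electron ring opening of a 2H-thiete and so is the other.

Same skeleton in the 2-furyl member and the dimethoxymethyl member: each left-hand side is a four-membered ring of one sulfur and three carbons, with one double bond in the ring. Going round by labels, the ring runs C1, C3, S6, C5. C3 carries a methyl and one hydrogen, C5 carries one hydrogen, and C5-C1 is the ring's double bond. Each right-hand side is an open chain with the atoms in the row C3, C1, C5, S6, and the four-membered ring is gone. S6-C3 breaks. C1-C3 rises to a double bond, S6-C5 rises to a double bond, and C5-C1 drops to a single bond.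

The one group that changes is the group on C1. In the 2-furyl member it is a furan ring, bound through the carbon next to its oxygen. In the dimethoxymethyl member it is a carbon with one hydrogen and two methoxy groups. On both sides of each reaction the group sits directly on C1, an atom whose bonds change. On the left, C1 is next to C3, one end of the breaking bond. On the right, C1 is one end of the single bond joining the two double bonds.

The structures of reactants and products were optimised once, at B3LYP-D3(BJ)/def2-SVP, and both levels use them; gas phase and electronic energy are common to the four reaction energies; both reaction energies are defined alike: the difference between the reactant and the product, each at its lowest located minimum, with the left-hand side subtracted; two reaction energies within 1.0 kcal/mol of each other are too close to call; otherwise the more negative one is named as the lower.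

At B3LYP-D3(BJ)/def2-SVP the 2-furyl member shows a reaction energy of -4.2 kcal/mol, the dimethoxymethyl member one of -7.7 kcal/mol; the difference comes to 3.5 kcal/mol, and the lower value belongs to the dimethoxymethyl member.

The 2-furyl member's reaction energy at ωB97M-V/def2-TZVP amounts to 1.6 kcal/mol, the dimethoxymethyl member's to -1.5 kcal/mol: a difference of 3.1 kcal/mol, and the dimethoxymethyl member lies lower.

The dimethoxymethyl member's reaction energy less the 2-furyl member's equals the energy of an exchange on paper, in which the dimethoxymethyl member's reaction runs forwards and the 2-furyl member's backwards.

Between B3LYP-D3(BJ)/def2-SVP and ωB97M-V/def2-TZVP the shifts in reaction energy are +5.8 kcal/mol for the 2-furyl member, +6.2 kcal/mol for the dimethoxymethyl member: the difference goes from -3.5 kcal/mol to -3.1 kcal/mol, a change of 0.4 kcal/mol.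

From 45 reactions of this class 54 pairs were formed and counted: by size, reaction energies shift by 6.2 kcal/mol in the median and differences change by 1.0 kcal/mol; eight in ten differences change by no more than 1.8 kcal/mol; 40 pairs can be ranked at B3LYP-D3(BJ)/def2-SVP, and at ωB97M-V/def2-TZVP the ranking is unchanged in 35, reversed in none and lost, as too close, in 5; that count includes this pair.

If a further pair from the class is to be judged, the difference at B3LYP-D3(BJ)/def2-SVP serves as the estimate at ωB97M-V/def2-TZVP, to within 1.8 kcal/mol eight times out of ten; in 35 of the 40 ranked pairs the lower member stays the same; single reaction energies are shifted at least twice as much, 6.2 kcal/mol against 1.0 kcal/mol in the median; the 1.8 kcal/mol reflects how the differences scatter, not how accurate either level is.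

In this pair the difference changes by 0.4 kcal/mol, within the rule's 1.8 kcal/mol; and the dimethoxymethyl member keeps the lower reaction energy from B3LYP-D3(BJ)/def2-SVP to ωB97M-V/def2-TZVP.

How often such an estimate holds was counted on some computed cases of the class; for further cases it may hold less often.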